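Which bonds change in `C[C:9](=O)[O:1]/[C:8](C)=[N:4]/c1cccc(Cl)c1>>C[C:9](=O)[N:4](c1cccc(Cl)c1)[C:8](C)=[O:1]`, and what does the calculation give for the barrier of this step? N4-C9 has to be made and O1-C9 has to be broken. The step drawn here, read from left to right, is a Mumm rearrangement. The reactant has two carbon centres joined through O1. C9 is the carbonyl carbon of an acetyl group: it bears a methyl group and a doubly bonded oxygen, and its single bond to O1 is the bond that is lost. C8 is the other neighbour of O1; it bears a second methyl group and is doubly bonded to N4. N4 carries the aryl ring, a phenyl ring with a chlorine meta to the carbon attached to N4, and in the reactant it has no bond to C9. As drawn, O1 and the aryl ring stand on opposite sides of the C8-N4 double bond. The atoms O1, C8 and N4 form a chain with C9 on its oxygen end; the new bond joins C9 to the nitrogen end of that same chain, so the acetyl group passes from O1 to N4. Two bonds change their order in the same step: C8-N4 drops to a single bond, and C8-O1 rises to a double bond. Neither structure carries a formal charge, and the benzene ring is the only ring on either side. The product is an imide: N4 now bears three carbon substituents, the aryl ring, C8 and C9, and O1 is the carbonyl oxygen of C8. The geometries come from B3LYP-D3(BJ)/def2-SVP; the barriers, electronic energies in the gas phase, count from the reactant at its lowest located minimum. -2.4 kcal/mol: by so much this step's barrier moves from M06-2X/def2-TZVP, 22.8 kcal/mol, to ωB97M-V/def2-TZVP, 20.4 kcal/mol. Of its class 110 steps are computed alike: for them that move has a median of -2.6 kcal/mol, and eight of ten lie between -2.9 kcal/mol and -2.1 kcal/mol: this step lies inside that span. In eight of ten or more of these steps the class's median, added to the barrier at M06-2X/def2-TZVP, gave the barrier at ωB97M-V/def2-TZVP to within 0.5 kcal/mol: on a next step of the class computed alike allow for that much. For this step too the sum came within the allowance: 20.2 kcal/mol, 0.2 kcal/mol from its barrier at ωB97M-V/def2-TZVP; without the median added the miss is 2.4 kcal/mol; this step is itself among the 110 steps counted.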